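As drawn, the reacting atoms form a short stretch of the molecule, with a carbonyl carbon between an azide chain and a benzene ring, and a cyclobutyl group further out on that ring: `O=[C:3]([N:5]=[N+:4]=[N-:6])[c:7]1cccc(C2CCC2)c1>>[N:6]#[N:4].O=[C:3]=[N:5][c:7]1cccc(C2CCC2)c1`. As drawn, from left to right, this step is a Curtius rearrangement.

The reactant `[N-:6]=[N+:4]=[N:5][C:3](=O)[c:7]1cccc(C2CCC2)c1` is an acyl azide. C3 is the carbonyl carbon: it bears an oxygen by a double bond, and N5 and the ring carbon C7 by single bonds. The azide chain runs from N5 through N4 to N6, drawn with a double bond between each neighbouring pair. N4 carries a formal positive charge and N6 a formal negative one. C7 has no hydrogen, and its two ring neighbours stay in place throughout. None of the reacting atoms bears a hydrogen. The cyclobutyl group, a four-membered ring, is attached meta to C7. None of its atoms is labelled, and none of its bonds is on the list of changes.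

Two drawn bonds break in this step. C7-C3 breaks, which takes the benzene ring off the carbonyl carbon, and N5-N4 breaks, which cuts the azide chain in two. One new bond forms: C7-N5, which puts the benzene ring on the nitrogen.

N4 and N6 leave as dinitrogen, `[N:6]#[N:4]`: N4-N6 rises to a triple bond, and neither atom carries a formal charge any more. The other product is the isocyanate `O=[C:3]=[N:5][c:7]1cccc(C2CCC2)c1`. C3-N5 rises to a double bond, so C3 now bears two double bonds, one to oxygen and one to N5.

Both barriers are electronic energies in the gas phase, counted from the reactant at its lowest located minimum, on geometries from B3LYP-D3(BJ)/def2-SVP. The barrier of this step: 40.6 kcal/mol at B3LYP/def2-SVP; 41.1 kcal/mol at B3LYP-D3(BJ)/def2-SVP; the move, +0.5 kcal/mol. That move has a median of +0.3 kcal/mol in its class (203 steps computed alike) and runs from -0.2 kcal/mol to +0.6 kcal/mol in eight of ten: this step lies inside that span. The class's median move, +0.3 kcal/mol, is small: what counts on a next step of this class computed alike is the allowance: the barrier at B3LYP/def2-SVP with the median added came within 0.5 kcal/mol of the barrier at B3LYP-D3(BJ)/def2-SVP in eight of ten or more of these steps. This step's own sum, 40.9 kcal/mol, misses its barrier at B3LYP-D3(BJ)/def2-SVP by 0.2 kcal/mol: within the allowance. B3LYP-D3(BJ)/def2-SVP puts this step's barrier too high: on the same geometries ωB97M-V/def2-TZVP gives 32.0 kcal/mol.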